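Let us look at the anion on the board, `Fc1ccccc1[C:4]1([C:6](=[O:5])[N-:8][Br:3])CC1`. Its carbon ring has three members. One ring carbon, C4, carries the fluorinated benzene ring and the carbonyl carbon C6. C6 bears O5 and N8, and N8 holds the formal negative charge and Br3. Written out in full, the change is `Fc1ccccc1[C:4]1([C:6](=[O:5])[N-:8][Br:3])CC1>>Fc1ccccc1[C:4]1([N:8]=[C:6]=[O:5])CC1.[Br-:3]`.

As drawn, from left to right, this step is a Hofmann rearrangement of an N-haloamide anion to an isocyanate and a halide ion.

What must change in the drawing? C4-N8 forms, while C4-C6 and N8-Br3 break. C6-N8 rises to a double bond. Two questions now stand open on the board. Does the bromine leave N8 while C4 is still attached to C6? And how far has each bond travelled when we reach the transition state?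

We take the lengths to begin with. The optimised anion has C4-C6 at 1.54 Å at the reactant end of the path and N8-Br3 at 1.95 Å. The calculation then has 2.03 Å for C4-N8 and 1.69 Å for C4-C6 and 2.57 Å for N8-Br3 at the transition state.

To put the progress of each bond on one scale, we turn to bond orders. The charges are IAO charges and the bond orders are of Wiberg's kind, in the IAO basis, at B3LYP-D3(BJ)/ma-def2-SVP (with p functions on hydrogen). C4-N8 has covered 28% of the way to its product bond order at the transition state, and C4-C6 has covered 36% of the way to its product bond order. For the bond to bromine, N8-Br3 has covered 66% of the way to its product bond order. Now for the sequence: along the path N8-Br3 changes before C4-N8. What of the overall shape of the path? The path has a single stage, and the saddle point is central.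

Which atom takes up the negative charge as N8-Br3 stretches? The optimised anion has a charge of -0.58 e on N8 at the reactant end of the path and a charge of -0.10 e on Br3. Next to these stand a charge of -0.35 e on N8 at the transition state and a charge of -0.71 e on Br3.

Now we can ask how high the pass is, and we fix our terms for that. Energies are given in electronic energy at ωB97M-V/def2-TZVP//B3LYP-D3(BJ)/ma-def2-SVP (with p functions on hydrogen) in a conductor-like polarizable continuum model of water and a barrier is counted from the minimum at the reactant end of the path, unless something else is named; the geometries were optimised in that medium too. The calculation gives a barrier of 18.9 kcal/mol in electronic energy above the minimum at the reactant end of the path at ωB97M-V/def2-TZVP//B3LYP-D3(BJ)/ma-def2-SVP (with p functions on hydrogen) in a conductor-like polarizable continuum model of water.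

Where does the step end, with the isocyanate and the free bromide ion on the board? The computed profile closes with a reaction energy of -39.5 kcal/mol in electronic energy between the minima at the two ends of the path at ωB97M-V/def2-TZVP//B3LYP-D3(BJ)/ma-def2-SVP (with p functions on hydrogen) in a conductor-like polarizable continuum model of water.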